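In `CC(C)/[CH:4]=[S+:6]/[O-:7].C[C:8](C1CC1)=[CH2:5]>>CC(C)[C@@H:4]1[S:6][O:7][C@:8](C)(C2CC2)[CH2:5]1`, two bonds have to be made: C4-C5 forms, and O7-C8 forms. Two drawn double bonds have to go as well: C4-S6 drops to a single bond, and C5-C8 drops to a single bond. C4 carries the isopropyl group, and S6 joins it to O7. C5 is the methylene end of the alkene, and C8 carries the methyl and the cyclopropyl group. The product holds C4, S6, O7, C8 and C5 in a ring of five atoms.

As drawn, from left to right, this step is a 1,3-dipolar cycloaddition of a sulfine (a thiocarbonyl oxide) to an alkene.

One saddle point lies between these partners, and several numbers can be quoted as its barrier. Which number belongs to which kind of energy, and how far apart do they stand?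

How high is the saddle point in the bare energy of the electrons and nuclei? The level is ωB97M-V/def2-TZVP//B3LYP-D3(BJ)/def2-SVP in the gas phase and the energies are given in electronic energy, unless something else is named; a barrier is counted from the separated molecules. For this step the calculation arrives at a barrier in electronic energy above the separated molecules at ωB97M-V/def2-TZVP//B3LYP-D3(BJ)/def2-SVP in the gas phase that comes to 16.3 kcal/mol.

What happens once the vibrations enter with their zero-point motion? The step then has a barrier in electronic energy with zero-point energy above the separated molecules at ωB97M-V/def2-TZVP//B3LYP-D3(BJ)/def2-SVP in the gas phase that comes to 17.6 kcal/mol. Going from electronic energy to electronic energy with zero-point energy at B3LYP-D3(BJ)/def2-SVP in the gas phase raises the barrier, counted from the separated molecules, by 1.3 kcal/mol.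

And with the thermal terms of the enthalpy? Here the step shows a barrier in enthalpy above the separated molecules at ωB97M-V/def2-TZVP//B3LYP-D3(BJ)/def2-SVP in the gas phase that comes to 17.1 kcal/mol. Going from electronic energy to enthalpy at B3LYP-D3(BJ)/def2-SVP in the gas phase moves the barrier, counted from the separated molecules, by 0.8 kcal/mol, which counts as about the same.

What does the free energy make of it? The free energy of activation is the difference in free energy between the saddle point and the separated molecules at a chosen temperature and standard state. The harmonic treatment leads to a barrier in free energy (harmonic, 1 atm) above the separated molecules at ωB97M-V/def2-TZVP//B3LYP-D3(BJ)/def2-SVP in the gas phase that comes to 30.9 kcal/mol. Going from electronic energy to free energy (harmonic, 1 atm) at B3LYP-D3(BJ)/def2-SVP in the gas phase raises the barrier, counted from the separated molecules, by 14.6 kcal/mol.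

Does the handling of the softest vibrations move that figure? The treatment after Grimme leads to a barrier in free energy (low modes after Grimme, 1 atm) above the separated molecules at ωB97M-V/def2-TZVP//B3LYP-D3(BJ)/def2-SVP in the gas phase that comes to 31.5 kcal/mol.

What remains is the standard state of the separated molecules. How does each treatment stand when it is changed? The harmonic one comes to a barrier in free energy (harmonic, 1 M) above the separated molecules at ωB97M-V/def2-TZVP//B3LYP-D3(BJ)/def2-SVP in the gas phase that comes to 29.0 kcal/mol. The one after Grimme comes to a barrier in free energy (low modes after Grimme, 1 M) above the separated molecules at ωB97M-V/def2-TZVP//B3LYP-D3(BJ)/def2-SVP in the gas phase that comes to 29.6 kcal/mol.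

Where does the step lead, once the ring of five atoms is closed?

The path ends with a -30.7 kcal/mol reaction energy in electronic energy between the minima at the two ends of the path at ωB97M-V/def2-TZVP//B3LYP-D3(BJ)/def2-SVP in the gas phase.

The geometry method gives a -35.2 kcal/mol reaction energy in electronic energy between the minima at the two ends of the path at B3LYP-D3(BJ)/def2-SVP in the gas phase.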